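Question: what does "the barrier" mean for the ring closure of `[CH2:1]=[CH:7][C:6](=[CH2:2])OC` with `O=C/[CH:8]=[CH:4]/Cl`, and how does its value depend on the kind of energy and on the starting point of the count?

Read the structures as drawn. In the diene, C6 bears a methoxy group and is joined to the methylene end C2 and to C7, which carries the other methylene end, C1. In the second molecule, C8 bears the aldehyde group and C4 bears the chlorine. C1-C8 forms and C2-C4 forms, so a six-membered carbon ring closes, giving `COC1=CC[C@H](C=O)[C@@H](Cl)C1`. The reacting atoms form a ring of six atoms at the transition state, whose shape is exo, with the aldehyde's carbonyl group s-cis to the reacting C4-C8 double bond.

The forecaster reasoned that the methoxy group pushes electron density toward C2, and that the aldehyde leaves C4 poorest in density. It reasoned that joining these two carbons pairs the well-suited ends, so the barrier should lie below that of a cycloaddition lacking such groups. For the exo approach the forecaster expected a small penalty. The forecaster expected a strongly negative reaction energy, since two pi bonds would be traded for two sigma bonds in an unstrained ring.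

A convention comes before any value: what follows is electronic energy at ωB97M-V/def2-TZVP on geometries from B3LYP-D3(BJ)/def2-SVP in the gas phase wherever nothing else is named, with each barrier counted from the separated molecules. The saddle point then stands for a 17.1 kcal/mol barrier in electronic energy above the separated molecules at ωB97M-V/def2-TZVP//B3LYP-D3(BJ)/def2-SVP in the gas phase. On that height, the blind forecast of 16.0 kcal/mol for the barrier in electronic energy above the separated molecules at ωB97M-V/def2-TZVP//B3LYP-D3(BJ)/def2-SVP in the gas phase was 1.1 kcal/mol too low, which counts as a hit. The blind forecast of -38.0 kcal/mol for the reaction energy in electronic energy between the separate, relaxed molecules of the two sides at ωB97M-V/def2-TZVP//B3LYP-D3(BJ)/def2-SVP in the gas phase was 8.4 kcal/mol too high.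

Now the kinds of energy in turn. Zero-point energy is the vibrational energy that a molecule keeps even in its lowest vibrational state. In the calculation, going from electronic energy to electronic energy with zero-point energy at B3LYP-D3(BJ)/def2-SVP in the gas phase raises the barrier, counted from the separated molecules, by 1.7 kcal/mol. One step on, going from electronic energy to enthalpy at B3LYP-D3(BJ)/def2-SVP in the gas phase moves the barrier, counted from the separated molecules, by 1.0 kcal/mol, which counts as about the same. With the thermal and entropic terms included, going from electronic energy to free energy (harmonic, 1 atm) at B3LYP-D3(BJ)/def2-SVP in the gas phase raises the barrier, counted from the separated molecules, by 15.0 kcal/mol. Treating the low modes after Grimme leads to a 32.5 kcal/mol barrier in free energy (low modes after Grimme, 1 atm) above the separated molecules at ωB97M-V/def2-TZVP//B3LYP-D3(BJ)/def2-SVP in the gas phase. Changing the standard state of that same quantity yields a 30.6 kcal/mol barrier in free energy (low modes after Grimme, 1 M) above the separated molecules at ωB97M-V/def2-TZVP//B3LYP-D3(BJ)/def2-SVP in the gas phase.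

Last, the starting point of the count. The two partners can first form a complex, and the same saddle point then corresponds to an 18.8 kcal/mol barrier in electronic energy above the complex of the two partners at ωB97M-V/def2-TZVP//B3LYP-D3(BJ)/def2-SVP in the gas phase. At the level of the geometries, counted from the complex of the two partners the barrier in electronic energy at B3LYP-D3(BJ)/def2-SVP in the gas phase is 4.2 kcal/mol higher than counted from the separated molecules. One caution: in a basis of this size each partner borrows the other's basis functions once the two are close, which lowers the complex and the transition state by a few kcal/mol against the separated molecules (basis-set superposition).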